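`C1CC1[NH2+:6][BH3-:3].C[N:2]=[CH2:7]>>C1CC1[NH:6][BH2:3].C[NH:2][CH3:7]`

`Fc1ccc([NH2+:6][BH3-:3])cc1.C[N:2]=[CH2:7]>>Fc1ccc([NH:6][BH2:3])cc1.C[NH:2][CH3:7]`

The pair shown is made of two reactions of a single class: each time, from left to right as drawn, a transfer of two hydrogens from an amine borane to an imine.

The single change between the two structures is the group on N6: a cyclopropyl ring in the cyclopropyl member and a 4-fluorophenyl ring in the 4-fluorophenyl member. The left-hand side of each reaction holds two separate molecules. One is the amine borane, with a formal positive charge on N6, a formal negative charge on B3, H6 on N6 and H3 on B3. The other is the imine, in which C7 is double-bonded to N2 and N2 bears a methyl group. The right-hand side also holds two molecules: an uncharged aminoborane, containing N6 and B3, and dimethylamine, containing N2, C7, H6 and H3. The bonds H6-N2 and H3-C7 are new on the right-hand side. The bonds H6-N6 and B3-H3 are gone. C7-N2 drops to a single bond. On both sides the changed group stands directly on N6, an atom whose bonds change, through a ring carbon bonded to N6. In the 4-fluorophenyl member, the fluorine stands at the ring position opposite that carbon. On the right-hand side, the changed group belongs to the aminoborane, and dimethylamine contains no part of it.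

Gas phase and electronic energy are common to the four reaction energies; for both members the reaction energy is taken between the separate, relaxed molecules of the two sides, right-hand side less left-hand side; the four numbers rest on the structures optimised at B3LYP-D3(BJ)/def2-SVP; lower means more negative or less positive, and a lower member is named only where the two differ by more than 1.0 kcal/mol.

Taken at B3LYP/def2-SVP, the reaction energy is -31.3 kcal/mol in the cyclopropyl member's case and -36.1 kcal/mol in the 4-fluorophenyl member's, so that the 4-fluorophenyl member lies 4.8 kcal/mol lower.

The reaction energies at B3LYP-D3(BJ)/def2-SVP are -30.3 kcal/mol (the cyclopropyl member) and -35.1 kcal/mol (the 4-fluorophenyl member); the two differ by 4.8 kcal/mol, with the 4-fluorophenyl member the lower.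

The 4-fluorophenyl member's reaction energy less the cyclopropyl member's equals the energy of an exchange on paper, in which the 4-fluorophenyl member's reaction runs forwards and the cyclopropyl member's backwards.

The step from B3LYP/def2-SVP to B3LYP-D3(BJ)/def2-SVP changes the reaction energy of the cyclopropyl member by +1.0 kcal/mol and that of the 4-fluorophenyl member by +1.0 kcal/mol; the difference is -4.8 kcal/mol both times: unchanged to the tenth.

The count for this class covers 152 pairs built from 126 reactions: signs aside, the median is 0.3 kcal/mol for a reaction energy's shift and 0.2 kcal/mol for a difference's change, and 0.7 kcal/mol bounds the change in eight pairs out of ten; ranking is possible at B3LYP/def2-SVP for 98 pairs: at B3LYP-D3(BJ)/def2-SVP the ranking comes out the same in 90, opposite in none, too close to call in 8; this pair is one of the pairs counted for the class.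

For one more pair from the class, no correction is applied: the difference at B3LYP/def2-SVP is taken over at B3LYP-D3(BJ)/def2-SVP, and eight times out of ten that misses by 0.7 kcal/mol or less; of the 98 ranked pairs the ranking survives in 90; a difference changes by 0.2 kcal/mol in the median, a reaction energy on its own shifts by 0.3 kcal/mol: more, though not twice as much; whether either level is right in itself, these counts do not say.

In this pair the difference is the same to the tenth at both settings, within the rule's 0.7 kcal/mol; at B3LYP/def2-SVP as at B3LYP-D3(BJ)/def2-SVP, the lower reaction energy belongs to the 4-fluorophenyl member.

How often such an estimate holds was counted on some computed cases of the class; for further cases it may hold less often.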